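Student: how do I work out what happens when this small ring opens, and how high the barrier is?

Here is the problem. Take the step `C[C:6]1=[CH:3][C@@H:8](N)[O:1]1>>C[C:6](=[O:1])/[CH:3]=[CH:8]/N`. How high is the barrier above the reactant, and what is the reaction energy? The convention for the answer comes next. The RGD1 data set reports no path followed from this saddle point at a DFT level; it assigned the saddle point to this reaction with a trained classifier. The saddle point and the energies are the set's: electronic energies at B3LYP-D3/TZVP in the gas phase, each side as the set optimised it. Ours, at B3LYP-D3(BJ)/def2-SVP on the set's geometries, are the bond orders (Wiberg, IAO basis) and the IAO charges. The direction told here is the opposite of the one that the set lists, and the barrier at the set's level is counted from the set's own energies of the saddle point and of the side told here as the reactant.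

Read the structures side by side. The reactant `C[C:6]1=[CH:3][C@@H:8](N)[O:1]1` holds a ring of four atoms: O1, C6, C3 and C8. C6 bears the methyl group and has a double bond to C3, and C8 bears the amino group and a single bond to O1. The product `C[C:6](=[O:1])/[CH:3]=[CH:8]/N` is an open chain with a ketone at C6 and a double bond at the amino end. So C8-O1 breaks, C6-O1 rises to a double bond, C6-C3 drops to a single bond, and C3-C8 rises to a double bond. All four reacting atoms are the ring atoms themselves.

How far apart are C8 and O1 at the saddle point? The optimised structure has a C8-O1 distance of 1.96 Å at the transition state, and C8-O1 has made 51% of its change in bond order. What have the other three bonds become in that same picture? The bond orders show C6-O1 with a bond order of 1.28, C6-C3 with a bond order of 1.56 and C3-C8 with a bond order of 1.07. What kind of transition state is this? By the calculation, this is a central transition state.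

How high is the climb? The calculation gives a barrier of 4.1 kcal/mol above the reactant. Where does the open chain stand in energy? The computed value is a -32.8 kcal/mol reaction energy. What does ring closure cost on the way back? It faces a 36.9 kcal/mol reverse barrier above the product.

The answer: a barrier of 4.1 kcal/mol above the reactant at B3LYP-D3/TZVP; a reaction energy of -32.8 kcal/mol at B3LYP-D3/TZVP.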